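Look first at the five-membered ring of `C[C@H:6]1[C:9](Oc2ccccc2)=[CH:5][CH2:2][S:1]1(=O)=O`. Which groups sit on the atoms that will react? S1 carries two oxygens and is bonded to both C6 and C2. C6 bears a methyl group, and C2 is a plain methylene. C9, next to C6, bears a phenoxy group and is double-bonded to C5. Now read the whole step: `C[C@H:6]1[C:9](Oc2ccccc2)=[CH:5][CH2:2][S:1]1(=O)=O>>C/[CH:6]=[C:9](/Oc1ccccc1)[CH:5]=[CH2:2].O=[S:1]=O`. The step drawn here, read from left to right, is a cheletropic loss of sulfur dioxide from a 3-sulfolene to a diene. What has to change? C6-S1 and C2-S1 break, so S1 leaves with both its oxygens. C9-C5 drops to a single bond, while C6-C9 and C5-C2 each rise to a double bond.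

How high should this climb be, judged from the structures alone? The forecaster reasoned that the gain of diene conjugation should pay back part of the cost of breaking two carbon-sulfur bonds. It thought that the methyl and phenoxy groups should trim the barrier a little. And the energy of the whole step? The forecaster reasoned that splitting one molecule into two should be uphill. It expected the conjugation of the phenoxy group to keep that cost small.

Time to fix the terms of the count: the level is ωB97M-V/def2-TZVP//B3LYP-D3(BJ)/def2-SVP in the gas phase and the energies are given in electronic energy, unless something else is named; a barrier is counted from the reactant at its lowest located minimum. For this saddle point the calculation arrives at a 36.1 kcal/mol barrier in electronic energy above the reactant at its lowest located minimum at ωB97M-V/def2-TZVP//B3LYP-D3(BJ)/def2-SVP in the gas phase. The blind forecast of 35.0 kcal/mol for the barrier in electronic energy above the reactant at its lowest located minimum at ωB97M-V/def2-TZVP//B3LYP-D3(BJ)/def2-SVP in the gas phase lies 1.1 kcal/mol under the calculated value and counts as a hit.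

From where do you count that climb? The minimum at the reactant end of the path is a starting point of its own, and from it the calculation reports a 36.1 kcal/mol barrier in electronic energy above the minimum at the reactant end of the path at ωB97M-V/def2-TZVP//B3LYP-D3(BJ)/def2-SVP in the gas phase.

Now hold the geometries still and change the method behind the energy. On the geometries optimised at B3LYP-D3(BJ)/def2-SVP, the saddle point's and those of the minima on both sides, the barrier in electronic energy above the reactant at its lowest located minimum in the gas phase comes to 19.6 kcal/mol at B3LYP-D3(BJ)/def2-SVP, 22.7 kcal/mol at B3LYP-D3(BJ)/6-31G(d), 30.2 kcal/mol at M06-2X/6-311+G(d,p), 36.0 kcal/mol at ωB97X-D/def2-TZVP and 36.1 kcal/mol at ωB97M-V/def2-TZVP. How large is each move away from the geometry's own level? Set against B3LYP-D3(BJ)/def2-SVP, B3LYP-D3(BJ)/6-31G(d)//B3LYP-D3(BJ)/def2-SVP raises the barrier, counted from the reactant at its lowest located minimum, by 3.1 kcal/mol, both in electronic energy in the gas phase. Next, set against B3LYP-D3(BJ)/def2-SVP, M06-2X/6-311+G(d,p)//B3LYP-D3(BJ)/def2-SVP raises the barrier, counted from the reactant at its lowest located minimum, by 10.6 kcal/mol, both in electronic energy in the gas phase. Finally, set against B3LYP-D3(BJ)/def2-SVP, ωB97X-D/def2-TZVP//B3LYP-D3(BJ)/def2-SVP raises the barrier, counted from the reactant at its lowest located minimum, by 16.4 kcal/mol, both in electronic energy in the gas phase.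

One setting remains, the surrounding medium, and you now start from the geometry's own level. Two continuum models of the first solvent come next. Going from the gas phase to a conductor-like polarizable continuum model of acetonitrile at B3LYP-D3(BJ)/def2-SVP, in electronic energy, raises the barrier, counted from the reactant at its lowest located minimum, by 1.4 kcal/mol. Going from the gas phase to the SMD (solvation model based on density) continuum model of acetonitrile at B3LYP-D3(BJ)/def2-SVP, in electronic energy, raises the barrier, counted from the reactant at its lowest located minimum, by 1.4 kcal/mol. The other solvent also gets two models. Going from the gas phase to a conductor-like polarizable continuum model of toluene at B3LYP-D3(BJ)/def2-SVP, in electronic energy, moves the barrier, counted from the reactant at its lowest located minimum, by 0.9 kcal/mol, which counts as about the same. Going from the gas phase to the SMD (solvation model based on density) continuum model of toluene at B3LYP-D3(BJ)/def2-SVP, in electronic energy, moves the barrier, counted from the reactant at its lowest located minimum, by 1.0 kcal/mol, which counts as about the same.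

Where does the step lead? The path closes with a reaction energy in electronic energy between the minima at the two ends of the path at ωB97M-V/def2-TZVP//B3LYP-D3(BJ)/def2-SVP in the gas phase that comes to 17.5 kcal/mol. The geometry's own level finds a reaction energy in electronic energy between the minima at the two ends of the path at B3LYP-D3(BJ)/def2-SVP in the gas phase that comes to 2.2 kcal/mol. The two separate molecules give a reaction energy in electronic energy between the separate, relaxed molecules of the two sides at ωB97M-V/def2-TZVP//B3LYP-D3(BJ)/def2-SVP in the gas phase that comes to 19.0 kcal/mol. The blind forecast of 8.0 kcal/mol for the reaction energy in electronic energy between the separate, relaxed molecules of the two sides at ωB97M-V/def2-TZVP//B3LYP-D3(BJ)/def2-SVP in the gas phase lies 11.0 kcal/mol under the calculated value.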